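The methyl member, then the chloro member: `C/[N:7]=[N+:5](\C)[N-:1]C(=O)C(F)(F)F.C[C:9]#[CH:3]>>C[N:7]1[N:5](C)[N:1](C(=O)C(F)(F)F)[CH:3]=[C:9]1C` and `C/[N:7]=[N+:5](\C)[N-:1]C(=O)C(F)(F)F.Cl[C:9]#[CH:3]>>C[N:7]1[N:5](C)[N:1](C(=O)C(F)(F)F)[CH:3]=[C:9]1Cl`. One class holds both reactions shown: taken from left to right as drawn, either one is a 1,3-dipolar cycloaddition of an azimine to an alkyne.

Same in both: the azimine on the left-hand side, `C/[N:7]=[N+:5](\C)[N-:1]C(=O)C(F)(F)F`. It is an open chain of three nitrogens, N7, N5 and N1. N7 and N5 each carry a methyl group, N1 carries the trifluoroacetyl group, N5 has the formal positive charge, N1 has the formal negative one, and N7-N5 is drawn double. The other left-hand molecule is a terminal alkyne: C9 triple-bonded to C3, with a hydrogen on C3. The right-hand side of each reaction is one molecule with a ring of five atoms: N7, N5, N1, C3 and C9. It has two bonds that the left-hand side lacks, N7-C9 and N1-C3. No connection between atoms is gone; what goes is multiple bonding in two places, plus the formal charges. N7-N5 drops to a single bond, and C9-C3 is drawn double on the right. The one changed group is the substituent on C9: a methyl group in the methyl member, a chloro group in the chloro member. On both sides it sits directly on C9, an atom whose bonds change, and on the right-hand side that atom is the ring carbon bonded to N7 and C3.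

Neither the kind of energy nor the medium changes: each number is an electronic reaction energy in the gas phase; at neither level is a structure relaxed again: reactants and products stand as optimised at B3LYP-D3(BJ)/def2-SVP; both reaction energies are defined alike: the difference between the separate, relaxed molecules of the two sides, with the left-hand side subtracted; a difference of 1.0 kcal/mol or less is too close to call; above that, the lower reaction energy is the more negative or less positive one. At B3LYP-D3(BJ)/def2-SVP the reaction energy of the methyl member is -62.4 kcal/mol and that of the chloro member -69.6 kcal/mol; the chloro member's reaction energy is the lower of the two, by 7.2 kcal/mol. The methyl member's reaction energy at ωB97M-V/def2-TZVP amounts to -59.7 kcal/mol, the chloro member's to -66.9 kcal/mol: a difference of 7.2 kcal/mol, and the chloro member lies lower. The difference, the chloro member's reaction energy less the methyl member's, is what a formal exchange would cost or give: the chloro member's reaction forwards together with the methyl member's backwards. As the level changes, the methyl member's reaction energy shifts by +2.7 kcal/mol, the chloro member's by +2.7 kcal/mol: the difference stays at -7.2 kcal/mol, the same to the tenth. Within the class (570 counted pairs from 377 reactions), this change of level shifts a reaction energy by 1.6 kcal/mol and the difference within a pair by 1.1 kcal/mol, median sizes; in eight pairs out of ten the difference changes by at most 2.0 kcal/mol; ranking is possible at B3LYP-D3(BJ)/def2-SVP for 447 pairs: at ωB97M-V/def2-TZVP the ranking comes out the same in 417, opposite in 1, too close to call in 29; this pair is part of that count. If the pair is a new one of this class, carry the difference at B3LYP-D3(BJ)/def2-SVP over unchanged; eight times out of ten the difference at ωB97M-V/def2-TZVP lies within 2.0 kcal/mol of that; in 417 of the 447 ranked pairs the lower member stays the same; single reaction energies are shifted more, but less than twice as much: 1.6 kcal/mol against 1.1 kcal/mol in the median; what is measured is the change of level, not the error of either level. In this pair the difference is the same to the tenth at both settings, within the rule's 2.0 kcal/mol; and the chloro member keeps the lower reaction energy from B3LYP-D3(BJ)/def2-SVP to ωB97M-V/def2-TZVP.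

How often such an estimate holds was counted on some computed cases of the class; for further cases it may hold less often.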